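Let us begin with what is drawn on the board. The diazo ester `COC(=O)C=[N+]=[N-]` meets the alkyne `CC#CCC` in the ethyl member and the alkyne `CC#CCOC` in the methoxymethyl member. With labels, the ethyl reaction reads `COC(=O)[CH:1]=[N+:7]=[N-:5].CC[C:6]#[C:9]C>>CC[C:6]1=[C:9](C)[C@@H:1](C(=O)OC)[N:7]=[N:5]1`. As drawn, C1-C9 forms, N5-C6 forms, C1-N7 drops to a single bond, C6-C9 drops to a double bond, and a ring of five atoms closes. C1 carries the ester group and a hydrogen, and C9 carries a methyl group. The group we vary stands on C6, an atom that gains a bond in this step. Both groups join C6 through a methylene carbon. Behind that carbon, the ethyl group has a methyl group and the methoxymethyl group has an ether oxygen, which in turn carries a methyl group.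

We turn now to a forecaster who saw no number. The forecaster reasoned that the filled orbital of the dipole would feed the empty orbital of the alkyne. It reasoned that a better acceptor at the carbon bonding to N5 should give a lower barrier. The forecaster thought that ethyl would make the alkyne slightly less willing to accept density. The forecaster argued that the oxygen of methoxymethyl would pull density from C6 and would make that carbon a better partner for the nitrogen end of the dipole. The forecaster judged that the two groups would differ little at the reacting site and that the difference would be electronic. The forecaster concluded that the methoxymethyl alkyne would have the lower barrier, and it guessed a size for the gap.

Unless the sentence names something else, read every energy as electronic energy at ωB97M-V/def2-TZVP on geometries from B3LYP-D3(BJ)/def2-SVP in the gas phase and every barrier as measured from the separated molecules. On the direction of the effect, the blind forecast that the methoxymethyl member would have the lower barrier holds: the barrier in electronic energy above the separated molecules at ωB97M-V/def2-TZVP//B3LYP-D3(BJ)/def2-SVP in the gas phase for the methoxymethyl member, 19.6 kcal/mol, is lower than that for the ethyl member, 21.4 kcal/mol. The blind forecast of 1.2 kcal/mol for the gap by which the methoxymethyl member would lie below the other, both barriers taken in electronic energy above the separated molecules at ωB97M-V/def2-TZVP//B3LYP-D3(BJ)/def2-SVP in the gas phase, came out 0.6 kcal/mol too small, which counts as a hit. Read from one member to the other, the barrier in electronic energy above the separated molecules at ωB97M-V/def2-TZVP//B3LYP-D3(BJ)/def2-SVP in the gas phase of the methoxymethyl member lies 1.8 kcal/mol below that of the ethyl member.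

Now we look at each transition state, staying with the atoms around the change. In the optimised structure of each member the reacting atoms form a ring of five atoms, and the carbonyl group on C1 is s-trans. By bond order is meant the Wiberg bond order in the IAO basis, at B3LYP-D3(BJ)/def2-SVP. We ask about N5-C6, the bond at the atom that carries the varied group, and then about C1-C9. Across the pair, the two members are about the same in the C1-C9 distance, the N5-C6 distance, the mean share of their change in bond order that the two forming bonds have made and the synchronicity, all at the transition state. Within the ethyl member, C1-C9 and N5-C6 are about equally far along at the transition state of the ethyl member. Along the path, the transition state is early in both members. At the far end of the step stands the ring product, and here the reaction energy in electronic energy between the separate, relaxed molecules of the two sides at ωB97M-V/def2-TZVP//B3LYP-D3(BJ)/def2-SVP in the gas phase for the ethyl member, -48.5 kcal/mol, and that for the methoxymethyl member, -49.2 kcal/mol, are about the same. Last on the board, the barrier in electronic energy above the separated molecules at B3LYP-D3(BJ)/def2-SVP in the gas phase for the methoxymethyl member, 15.3 kcal/mol, is lower than that for the ethyl member, 17.0 kcal/mol.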